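`CC(=O)N(C)c1ccc(/[C:5](=[N:4]\C)[N:8]=[N+:6]=[N-:1])cc1`

Right, structures first. C5 is the centre of the reactant. It carries three things: a benzene ring, N4 through a double bond, and N8 through a single bond. N4 bears a methyl group. N8 begins the azide chain, which runs N8, N6, N1. N6 has the formal positive charge and N1 the formal negative charge. The benzene ring has a second substituent, para to C5: an amide nitrogen with a methyl group and an acetyl group. No bond of that group changes. I leave it.

Here is the step as drawn: `CC(=O)N(C)c1ccc(/[C:5](=[N:4]\C)[N:8]=[N+:6]=[N-:1])cc1>>CC(=O)N(C)c1ccc(-[c:5]2[n:4](C)[n:1][n:6][n:8]2)cc1`.

As drawn, from left to right, this step is an azide-tetrazole ring closure.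

Now I read the changes. N1 ends the chain and N4 carries the methyl group. N4-N1 forms. The atoms N4, C5, N8, N6 and N1 are already linked in a row, so this one bond closes a ring. The product as drawn holds a five-membered ring of one carbon and four nitrogens. The methyl group stays on its nitrogen, and the benzene ring stays on the ring carbon. With that ring written in localised bonds, C5-N8 rises to a double bond, and N4-C5 and N8-N6 each drop to a single bond. No bond breaks as drawn.

What is open? How high is the barrier? Where along the stretch of bond change does the transition state lie? Is there a stop on the way, or one climb? Where does the energy end, measured from where it began?

Before any energy I fix my terms: barriers are counted from the minimum at the reactant end of the path; unless something else is named they are given in electronic energy, in the gas phase, at B3LYP-D3(BJ)/def2-SVP. For the bonds, by bond order is meant the Wiberg bond order in the IAO basis.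

I look at the two atoms of the new bond, N4 and N1, on the climb. At 25% of the stretch of the path in which the bonds change the electronic energy at B3LYP-D3(BJ)/def2-SVP in the gas phase is 12.6 kcal/mol above the minimum at the reactant end of the path, with N4-N1 at 2.27 Å (bond order 0.26).

Where is the top? The transition state comes at 31% of the stretch of the path in which the bonds change.

I commit to that place and ask for the height. The calculation finds a 12.8 kcal/mol barrier in electronic energy above the minimum at the reactant end of the path at B3LYP-D3(BJ)/def2-SVP in the gas phase. Beside it stands a 13.7 kcal/mol barrier in electronic energy above the minimum at the reactant end of the path at ωB97M-V/def2-TZVP//B3LYP-D3(BJ)/def2-SVP in the gas phase.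

What kind of transition state is this? Judged by how far the bond changes have come, the transition state is early.

Now the stop I asked about. The path runs in one stage.

I move past the top. The atoms to watch stay N4 and N1. At 96% of the stretch of the path in which the bonds change the electronic energy at B3LYP-D3(BJ)/def2-SVP in the gas phase is 12.1 kcal/mol below the minimum at the reactant end of the path, with N4-N1 at 1.45 Å (bond order 1.11).

The point at 96% of that stretch is not the path's end: its energy stands 6.4 kcal/mol above the minimum at the product end of the path. The calculation gives a -18.5 kcal/mol reaction energy in electronic energy between the minima at the two ends of the path at B3LYP-D3(BJ)/def2-SVP in the gas phase.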